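`CC(C)[C:3](C)=[O:8].O=[CH:1][NH2:7]`

Six atoms form the ring in which the bonds change: C1, H1, C3, O8, H7 and N7. In `CC(C)[C:3](C)=[O:8].O=[CH:1][NH2:7]>>CC(C)[CH:3](C)[OH:8].O=[C:1]=[NH:7]` the formamide `[NH2:7][CH:1]=O` hands over two hydrogens to a carbonyl group. H1 leaves C1 and goes to C3, H7 leaves N7 and goes to O8. In the drawn structures, two bonds form and two bonds break.

The change sits on C3 itself, an atom that receives a new bond. In the isopropyl member the carbonyl partner is `C[C:3](=[O:8])C(C)C`, in the amino member it is `C[C:3](N)=[O:8]`. Everything else in the ring stays as drawn. What does the group on C3 do to the barrier? Which of the four bonds to hydrogen responds to it at the transition state?

To begin with the convention for the energies, barriers are counted from the complex of the two partners; unless something else is named they are given in electronic energy, in the gas phase, at ωB97M-V/def2-TZVP//B3LYP-D3(BJ)/def2-SVP. On that footing the calculation finds that going from the amino member to the isopropyl member lowers the barrier in electronic energy above the complex of the two partners at ωB97M-V/def2-TZVP//B3LYP-D3(BJ)/def2-SVP in the gas phase by 10.3 kcal/mol, from 57.0 kcal/mol to 46.7 kcal/mol.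

Where does each step end? For the two ends of the path, the reaction energy in electronic energy between the minima at the two ends of the path at ωB97M-V/def2-TZVP//B3LYP-D3(BJ)/def2-SVP in the gas phase for the isopropyl member, 7.1 kcal/mol, is lower than that for the amino member, 25.9 kcal/mol.

Now to the transition states. A word on the terms comes in here: by bond order is meant the Wiberg bond order in the IAO basis, at B3LYP-D3(BJ)/def2-SVP. The varied group stands on C3. The bond to ask about at once is C3-H1, and with it C1-H1, the bond from which H1 departs. On these the computed structures show that the two members are about the same in the C1-H1 distance, the share of its change in bond order that C3-H1 has made and the share of its change in bond order that C1-H1 has made, all at the transition state.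

C3 is also joined to O8, the atom that takes up H7. How far has the new O8-H7 bond come in each member? In terms of bond order, the share of its change in bond order that O8-H7 has made at the transition state of the amino member, 72%, is larger than that at the transition state of the isopropyl member, 51%. In terms of distance, O8-H7 at the transition state of the amino member, 1.05 Å, is shorter than that bond at the transition state of the isopropyl member, 1.18 Å.

H7 comes from N7, which lies across the ring from C3. How far has N7 let go of it? By bond order, the share of its change in bond order that N7-H7 has made at the transition state of the amino member, 73%, is larger than that at the transition state of the isopropyl member, 51%.

How evenly do the bonds change inside each member? In the optimised structure, at the transition state of the isopropyl member, C3-H1 and O8-H7 are about equally far along, and at the transition state of the isopropyl member, C1-H1 and N7-H7 are about equally far along. The amino member is next: at the transition state of the amino member, O8-H7 is further along than C3-H1, and N7-H7 is further along than C1-H1 at the transition state of the amino member.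

One length remains, that of the bond from N7 to H7. For it, N7-H7 at the transition state of the isopropyl member, 1.29 Å, is shorter than that bond at the transition state of the amino member, 1.53 Å.

Does this distance go along with the barrier in the pair?

In this pair the lower barrier in electronic energy above the complex of the two partners at ωB97M-V/def2-TZVP//B3LYP-D3(BJ)/def2-SVP in the gas phase goes with the shorter N7-H7 distance at the transition state.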